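The bonds to be made and broken carry their atom labels in this reaction: `CO/[CH:4]=[CH:1]\C.FC(F)(F)[C:5](=[O:2])[O:6][OH:10]>>CO[C@@H:4]1[C@H:1](C)[O:10]1.FC(F)(F)[C:5]([OH:2])=[O:6]`. As drawn, from left to right, this step is an epoxidation of an alkene by a peracid (the Prilezhaev reaction).

Three bonds have to be made: C1-O10, C4-O10 and H10-O2. Two have to be broken: O10-H10 and O10-O6. The alkene, `C/[CH:1]=[CH:4]\OC`, has its double bond between C1 and C4. C4 carries a methoxy group and one hydrogen, C1 carries a methyl group and one hydrogen, and the two groups are drawn on the same side of the double bond. The peracid, `[O:2]=[C:5]([O:6][OH:10])C(F)(F)F`, is a chain of atoms: a trifluoromethyl group on C5, C5 doubly bonded to O2 and singly bonded to O6, O6 joined to O10, and O10 capped by H10. O10 is the atom handed over to the alkene. Its neighbours in the peracid are O6 and H10; its neighbours in the epoxide are C1 and C4. H10 stays on the peracid side of the reaction, passing from O10 to O2. C1-C4 drops to a single bond. Inside the acid part, C5-O2 drops to a single bond and O6-C5 rises to a double bond. The methoxy, methyl and trifluoromethyl groups have no bond among the changes. The new molecules are `CO[C@H:4]1[O:10][C@H:1]1C`, with a three-membered ring of C1, C4 and O10 in which C4 holds the methoxy group and C1 the methyl group, and `[O:6]=[C:5]([OH:2])C(F)(F)F`, a carboxylic acid with the former H10 on O2 and a double bond from C5 to O6.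

Both barriers are electronic energies in the gas phase, counted from the complex of the two partners, on geometries from B3LYP-D3(BJ)/def2-SVP. From the separated molecules this step's barrier at B3LYP-D3(BJ)/def2-SVP reads 0.8 kcal/mol; they first bind to a complex 9.8 kcal/mol below them, and from that complex the barriers here are counted. Keep basis-set superposition in mind: with a double-zeta basis, partners that sit close use each other's basis functions, so the complex and the saddle point both come out a few kcal/mol too low relative to the separated molecules. 10.6 kcal/mol at B3LYP-D3(BJ)/def2-SVP, 17.3 kcal/mol at ωB97M-V/def2-TZVP: this step's barrier moves by +6.7 kcal/mol between the two. Over 176 steps of the class, computed alike, that change has a median of +9.1 kcal/mol; its middle eight tenths run from +8.0 kcal/mol to +10.3 kcal/mol: this step lies under the lower end of that span. A next step of this class computed alike: its barrier at B3LYP-D3(BJ)/def2-SVP plus the class's median, give or take 1.2 kcal/mol, is what to expect at ωB97M-V/def2-TZVP: it held in eight of ten or more of these steps. For this step the sum did not come within the allowance: 19.7 kcal/mol, 2.4 kcal/mol from its barrier at ωB97M-V/def2-TZVP; without the median added the miss is 6.7 kcal/mol; this step is itself among the 176 steps counted.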